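The diene `F/[CH:1]=[CH:5]/[CH:7]=[CH2:2]` carries a fluorine on its terminal carbon C1, and its other terminus C2 is a methylene end with no substituent. The dienophile `CO/[CH:9]=[CH:6]/C=O` has a formyl group on C6 and a methoxy group on C9, the two carbons of its double bond. The whole reaction of this member, as drawn, is `F/[CH:1]=[CH:5]/[CH:7]=[CH2:2].CO/[CH:9]=[CH:6]/C=O>>CO[C@H:9]1[C@@H:1](F)[CH:5]=[CH:7][CH2:2][C@@H:6]1C=O`. Two bonds form, C2-C6 and C1-C9, and the reacting atoms make a ring of six atoms at the transition state. C6-C9 drops to a single bond, C7-C5 rises to a double bond, and C2-C7 and C5-C1 drop to single bonds. The drawn product has a ring of six carbons with its one ring double bond between C5 and C7. In that ring C1, C9 and C6 stand in a row, and the fluorine, the group on C9 and the formyl group sit on three neighbouring carbons.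

Only the group on C9 differs from member to member: methoxy, chloro, ethyl or trifluoromethyl. The diene and the formyl group on C6 are the same in all four. The varied group therefore sits directly on a reacting atom, the carbon that bonds to the fluorine-bearing C1. As drawn, the four fall into two pairs. In the methoxy and chloro members a heteroatom is bonded to C9, oxygen in the first and chlorine in the second, as in `O=C/[CH:6]=[CH:9]/Cl`. In the ethyl and trifluoromethyl members a carbon is bonded to C9, and that carbon bears a methyl group and two hydrogens in the ethyl group and three fluorines in `O=C/C=C/C(F)(F)F`.

From these structures the forecaster reasoned that the diene would supply electrons and that the formyl-bearing dienophile would accept them. The group on C9 should then act in two ways, through the electron poverty it gives the dienophile and through the room it takes up against the diene. The forecaster expected that the trifluoromethyl group would pull density through its bonds and give the lowest barrier, with the electronic gain outweighing the cost near the fluorine on C1. Chlorine was thought to withdraw inductively and to give some density back through its lone pairs, and the forecaster judged that this mild net activation would put the chloro member second. The ethyl group should act as a weak donor and should press against the diene terminus with no electronic payoff, and the forecaster judged that it would come third. The forecaster argued that the oxygen lone pair of the methoxy group would push density onto C9 and raise the energy of the accepting orbital, and that this member would have the highest barrier.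

How high is each barrier? What follows is electronic energy at ωB97M-V/def2-TZVP on geometries from B3LYP-D3(BJ)/def2-SVP in the gas phase, with each barrier counted from the separated molecules, wherever nothing else is named. Concerning the four members, the blind forecast that the barriers would rise in the order the trifluoromethyl member, the chloro member, the ethyl member and the methoxy member holds as far as the calculation tells them apart: in rising order of the barrier in electronic energy above the separated molecules at ωB97M-V/def2-TZVP//B3LYP-D3(BJ)/def2-SVP in the gas phase: the trifluoromethyl member, 15.5 kcal/mol; the chloro member, 18.5 kcal/mol, and the ethyl member, 18.7 kcal/mol, about the same; the methoxy member, 22.4 kcal/mol. The four members span a range of 6.9 kcal/mol between the lowest and the highest value of the barrier in electronic energy above the separated molecules at ωB97M-V/def2-TZVP//B3LYP-D3(BJ)/def2-SVP in the gas phase in the series.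

The energy of the whole reaction is the first other quantity to set beside these barriers. In rising order of the reaction energy in electronic energy between the separate, relaxed molecules of the two sides at ωB97M-V/def2-TZVP//B3LYP-D3(BJ)/def2-SVP in the gas phase: the trifluoromethyl member, -47.7 kcal/mol; the chloro member, -45.8 kcal/mol; the ethyl member, -42.9 kcal/mol; the methoxy member, -37.1 kcal/mol. Does the reaction energy go along with the barrier here?

Among the four members, in every pair that differs in both, the lower barrier in electronic energy above the separated molecules at ωB97M-V/def2-TZVP//B3LYP-D3(BJ)/def2-SVP in the gas phase goes with the lower reaction energy between the separate, relaxed molecules of the two sides.

The distances at the saddle point are next. In rising order of the length of C2-C6 at the transition state: the methoxy member, 2.31 Å; the chloro member, 2.41 Å, and the trifluoromethyl member, 2.43 Å, and the ethyl member, 2.44 Å, about the same. For the other new bond, the two members with a heteroatom on C9 show a C1-C9 distance of 2.11 Å at the transition state of the methoxy member and a C1-C9 distance of 2.09 Å at the transition state of the chloro member. The two members with a carbon on C9 show a C1-C9 distance of 2.07 Å at the transition state of the ethyl member and a C1-C9 distance of 2.11 Å at the transition state of the trifluoromethyl member.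

By bond order is meant the Wiberg bond order in the IAO basis, at B3LYP-D3(BJ)/def2-SVP. How far has each new bond come at the saddle point? C2-C6 has made 34% of its change in bond order at the transition state of the methoxy member, and C1-C9 has made 42% of its change in bond order. Turning to the chloro member, C2-C6 has made 29% of its change in bond order at the transition state of the chloro member, and C1-C9 has made 42% of its change in bond order. With the ethyl group on C9, C2-C6 has made 28% of its change in bond order at the transition state of the ethyl member, and C1-C9 has made 44% of its change in bond order. At the transition state of the ethyl member, C2-C6 is less advanced than C1-C9. For the trifluoromethyl group on C9, C2-C6 has made 28% of its change in bond order at the transition state of the trifluoromethyl member, and C1-C9 has made 41% of its change in bond order. Across the series, the transition state is early in all four members.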